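`C[C:4]#[N+:3][CH2-:6].C[C:5]#[C:1]Br`

C4-C5 and C6-C1 have to be made in `C[C:4]#[N+:3][CH2-:6].C[C:5]#[C:1]Br>>C[C:4]1=[N:3][CH2:6][C:1](Br)=[C:5]1C`, and no bond has to be broken outright.

As drawn, from left to right, this step is a 1,3-dipolar cycloaddition of a nitrile ylide to an alkyne.

What are the two molecules on the left? `[CH2-:6][N+:3]#[C:4]C` is the nitrile ylide: C4 carries a methyl group and a triple bond to N3, N3 bears the formal positive charge, and C6 is a methylene end with the formal negative charge. `C[C:5]#[C:1]Br` is the alkyne: C5 carries a methyl group and C1 a bromine atom.

What stands on the right? `CC1=NCC(Br)=C1C` is a single molecule, a five-membered ring of four carbons and one nitrogen, with no formal charges.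

How do the reacting atoms connect there? The new C4-C5 bond joins the two methyl-bearing carbons, and the new C6-C1 bond joins the methylene carbon to the bromine-bearing carbon. C5-C1, triple in the alkyne, is a double bond in the ring. The carbon-nitrogen triple bond of the ylide is a double bond there too.

The geometries come from B3LYP-D3(BJ)/def2-SVP and stay the same at both levels; a reaction energy is the difference between the separate, relaxed molecules of the two sides; the comparison is of electronic energies in the gas phase.

For this step the calculation gives a reaction energy of -97.6 kcal/mol at M06-2X/def2-TZVP and of -102.9 kcal/mol at ωB97M-V/def2-TZVP: the reaction energy shifts by -5.3 kcal/mol.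

Over 296 counted steps of this class, the median shift is -4.8 kcal/mol, with eight of ten between -5.7 kcal/mol and -4.2 kcal/mol; among those counted, this step lies inside that span.

With a further step of this class in hand, the reaction energy at ωB97M-V/def2-TZVP is estimated as the one at M06-2X/def2-TZVP less 4.8 kcal/mol, give or take 0.9 kcal/mol (how far that span reaches from its median); the margin tells how well the one level can stand in for the other in this class, not how accurate either is.

Applied to this step, the rule turns -97.6 kcal/mol into -102.4 kcal/mol (less 4.8 kcal/mol), where ωB97M-V/def2-TZVP gives -102.9 kcal/mol, 0.5 kcal/mol away, inside the margin.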